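How high is the barrier of `O=C[C:8]#[N+:1][S-:7].COC(=O)[C:4]#[C:6]c1ccccc1>>COC(=O)[c:4]1[s:7][n:1][c:8](C=O)[c:6]1-c1ccccc1`, and how far does that number vary when the same saddle point is evaluated again under other conditions?

Start with the bonds. Two have to be made: C8-C6 forms and S7-C4 forms. Nothing has to break outright. Two multiple bonds give up bond order instead: C8-N1, drawn triple in the partner on the left, and C6-C4, drawn triple in the partner on the right. Each remains a bond between the same two atoms, now inside a ring.

Next, look at where those atoms stand. The partner on the left is a nitrile sulfide: C8 is triply bonded to N1, and N1 is singly bonded to S7. N1 carries a formal positive charge and S7 a formal negative charge, and a formyl group is attached to C8. The chain therefore has two ends, C8 and S7, with N1 between them. The partner on the right is an alkyne with two different ends: C4 carries the methyl ester group and C6 carries the phenyl ring.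

Each end of the chain takes one alkyne carbon. As drawn, C8 pairs with C6 and S7 pairs with C4. So in the product the ester-bearing C4 is bonded to S7, and the phenyl-bearing C6 is bonded to the formyl-bearing C8. Walking round the ring from sulfur gives S7, N1, C8, C6, C4 and back to S7. The product is a five-membered ring of one sulfur, one nitrogen and three carbons, and each of the three carbons carries one of the three groups. It has no formal charges as drawn.

Now for the height of the climb to this one saddle point.

Each number in a solvent rests on single points at the gas-phase geometries, in electronic energy at B3LYP-D3(BJ)/def2-SVP, and is set against the gas phase; the barrier is counted from the complex of the two partners; up to 0.5 kcal/mol counts as about the same.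

The calculation finds a barrier of 14.5 kcal/mol in the gas phase.

The saddle point under discussion belongs to the step that joins C8 to C6 and S7 to C4.

For acetonitrile, the conductor-like model raises the barrier by 1.5 kcal/mol; SMD raises it by 2.3 kcal/mol.

The bond changes of this step all stand among C4, C6, C8, N1 and S7.

For toluene, the conductor-like model raises the barrier by 0.8 kcal/mol; SMD raises it by 2.0 kcal/mol.

In the conductor-like model the barrier comes out 0.7 kcal/mol higher in acetonitrile than in toluene.

The charges are IAO charges.

The labelled atoms are, as drawn, C8, N1 and S7 of the nitrile sulfide and C4 and C6 of the alkyne; at them C8-C6 and S7-C4 form, and the bond orders of C8-N1 and C6-C4 go down.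

The labelled atoms bear 0.30 e more charge, whatever its sign, at the transition state than at the reactant end of the path.

Take 100 steps computed alike whose labelled atoms bear over 0.10 e more charge, signs aside, at the transition state: acetonitrile in the conductor-like model lowers the barrier in 64 of them, leaves it about the same in 20 and raises it in 16; this step is among the 16 with the higher barrier; in SMD acetonitrile raises this step's barrier.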